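Note to self on this step. The forecaster had the structures and the bonds that change in front of it, and it had no number from the calculation. The reaction as drawn: `[O-][N+](=O)c1cc(S(=O)(=O)/N=c2\s[c:2]([CH:8]=[CH2:7])c(n2C)C)ccc1.[C:4](C)(C)C>>C[C:4](C)(C)[CH2:7][CH:8][c:2]1s/c(=N\S(=O)(=O)c2cccc(c2)[N+](=O)[O-])n(C)c1C`.

The drawing shows an attack of a carbon radical on the unsubstituted end of a vinyl arene.

The substrate has a five-membered ring holding sulfur and nitrogen. Ring carbon C2 carries the vinyl group, with C8 bonded to C2 and C7 as the methylene end. C4 is the radical carbon of the tert-butyl radical, and C7-C4 is the new bond.

The forecaster reasoned that attack at C7 should put the unpaired electron on C8 and delocalise it into the ring. It expected a clearly exothermic step, so it judged the transition state to be early. The forecaster pictured the tert-butyl radical as strongly nucleophilic, with a high-lying singly occupied orbital. It thought the ring nitrogen and sulfur would donate electron density; it also thought the sulfonyl imine and the nitro-substituted arene would withdraw some. The forecaster concluded that polar assistance should be modest but real. It reasoned that repulsion at the bare methylene should be limited to the three methyl groups of the radical. The forecaster argued that the attraction holding the two partners together would be partly lost at the transition state, because the radical would have to take a specific position above C7. That loss should make the barrier counted from the bound partners exceed the one counted from separated partners. The forecaster reasoned that an early transition state for a tertiary alkyl radical should have a long forming bond.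

Now the calculation. Barriers count from the complex of the two partners, in gas-phase electronic energy.

Behind both geometries and energies stands a neural network potential named OrbMol v2.

For the new bond the computation yields C7-C4 measuring 2.36 Å at the saddle, and the forecast of 2.35 Å for C7-C4 turned out 0.01 Å too short. The same bond then appears with a C7-C4 separation of 1.55 Å at the path's product end.

In the drawn product C7-C8 drops to a single bond. Three pictures of that former vinyl bond give a C7-C8 separation of 1.33 Å at the start of the path, C7-C8 measuring 1.35 Å in the transition structure and C7-C8 measuring 1.49 Å at the end of the path. The bond between the vinyl group and the ring gives C8-C2 at 1.45 Å at the start of the path, C8-C2 measuring 1.44 Å in the transition structure and C8-C2 measuring 1.38 Å at the product end of the path.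

On the energy side, the step shows a reaction energy that comes to -28.1 kcal/mol from one end of the path to the other. The step faces a barrier that comes to 6.2 kcal/mol, and the blind guess of 7.0 kcal/mol for the barrier ended up 0.8 kcal/mol too high. One conformer and arrangement of the partners was followed, and a lower one may exist. The potential was trained to match ωB97M-V/def2-TZVPD.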